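Take the drawing first: `C[C-:6]([CH:7]=[CH2:3])[N+:8](c1ccccc1Cl)=[CH2:4]>>C[C:6]1=[CH:7][CH2:3][CH2:4][N:8]1c1ccccc1Cl`. On the left, C6 carries a methyl group and a vinyl group made of C7 and C3, and it is joined to N8. N8 carries a chlorophenyl ring and the methylene end C4, drawn double-bonded to it. The formal minus charge stands on C6 and the formal plus on N8. The product on the right is a five-membered ring of four carbons and the nitrogen, with the methyl group and the chlorophenyl ring still in place. C4-C3 forms. C6-C7 rises to a double bond, C7-C3 drops to a single bond, and N8-C4 drops to a single bond. The step drawn here, read from left to right, is a 1,5-electrocyclisation of a C-vinyl azomethine ylide.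

How high is the saddle point on the way there? Does that height change with the kind of energy quoted? From which point is it counted?

The level is ωB97M-V/def2-TZVP//B3LYP-D3(BJ)/def2-SVP in the gas phase, the energies are given in electronic energy and a barrier is counted from the reactant at its lowest located minimum, unless something else is named. The calculation finds for this step a barrier that comes to 9.9 kcal/mol above the reactant at its lowest located minimum, in electronic energy at ωB97M-V/def2-TZVP//B3LYP-D3(BJ)/def2-SVP in the gas phase. Zero-point energy comes next, and the step shows a barrier that comes to 9.8 kcal/mol above the reactant at its lowest located minimum, in electronic energy with zero-point energy at ωB97M-V/def2-TZVP//B3LYP-D3(BJ)/def2-SVP in the gas phase. Enthalpy is the following kind, with a barrier that comes to 9.3 kcal/mol above the reactant at its lowest located minimum, in enthalpy at ωB97M-V/def2-TZVP//B3LYP-D3(BJ)/def2-SVP in the gas phase. Free energy then brings a barrier that comes to 9.8 kcal/mol above the reactant at its lowest located minimum, in free energy (harmonic, 1 atm) at ωB97M-V/def2-TZVP//B3LYP-D3(BJ)/def2-SVP in the gas phase. The treatment of the low modes comes after that, with a barrier that comes to 10.0 kcal/mol above the reactant at its lowest located minimum, in free energy (low modes after Grimme, 1 atm) at ωB97M-V/def2-TZVP//B3LYP-D3(BJ)/def2-SVP in the gas phase.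

For a dissolved species, the standard state of a free energy is the fixed concentration at which that species is taken to be present. Switching the standard state brings a barrier that comes to 9.8 kcal/mol above the reactant at its lowest located minimum, in free energy (harmonic, 1 M) at ωB97M-V/def2-TZVP//B3LYP-D3(BJ)/def2-SVP in the gas phase. The low-mode treatment on that same standard state brings a barrier that comes to 10.0 kcal/mol above the reactant at its lowest located minimum, in free energy (low modes after Grimme, 1 M) at ωB97M-V/def2-TZVP//B3LYP-D3(BJ)/def2-SVP in the gas phase.

All of these start from the reactant at its lowest located minimum. The path itself begins at a minimum of its own, and from that point the step has a barrier that comes to 5.3 kcal/mol above the minimum at the reactant end of the path, in electronic energy at ωB97M-V/def2-TZVP//B3LYP-D3(BJ)/def2-SVP in the gas phase.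

Where does the step lead? The step has a reaction energy that comes to -52.3 kcal/mol between the minima at the two ends of the path, in electronic energy at ωB97M-V/def2-TZVP//B3LYP-D3(BJ)/def2-SVP in the gas phase. The step shows a reaction energy that comes to -45.5 kcal/mol between the minima at the two ends of the path, in electronic energy at B3LYP-D3(BJ)/def2-SVP in the gas phase.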